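How long is the new ring bond at the top of the barrier, and how high is that top?

The step: `O=[C:2]=[CH:9]/[CH:7]=[C:5](/C(F)(F)F)[CH:3]=[CH2:6]>>O=[C:2]1[CH2:6][CH:3]=[C:5](C(F)(F)F)[CH:7]=[CH:9]1`. The step drawn here, read from left to right, is a six-electron ring closure of a dienylketene to a cyclohexa-2,4-dienone.

Reading the drawing first. The open chain runs C2, C9, C7, C5, C3, C6. C2 carries the oxygen, C5 carries the trifluoromethyl group, and C6 is the methylene end. The product as drawn holds a six-membered ring. Its closing link is C2-C6, the one bond that forms, and nothing breaks. The rest is a shift along the chain. C9-C7 and C5-C3 each rise to a double bond. C2-C9, C7-C5 and C3-C6 each drop to a single bond. The trifluoromethyl group sits on neither end of the new bond.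

A note for later: by bond order is meant the Wiberg bond order in the IAO basis, by charge the IAO charge, at B3LYP-D3(BJ)/def2-SVP.

Questions to settle, in this order. Does charge move between C2 and C6 on the way to the top? How long is C2-C6 there? How do the five other bonds stand at that point? Where does the top lie between the two ends of the path?

Charge comes first. The open chain has C2 with a charge of 0.46 e at the reactant end of the path and C6 with a charge of -0.28 e. The two atoms then arrive with C2 with a charge of 0.41 e at the transition state and C6 with a charge of -0.32 e.

Now the geometry of the closing pair. The optimised structure has C2-C6 measuring 2.19 Å, against C2-C6 measuring 1.53 Å at the product end of the path.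

How far along is the new bond? The calculation finds a C2-C6 bond order of 0.29 at the transition state, and C2-C6 stands at 28% of its change in bond order. The three double bonds of the open chain show a C2-C9 bond order of 1.43, a C7-C5 bond order of 1.50 and a C3-C6 bond order of 1.61. The two single bonds lying between them show a C9-C7 bond order of 1.32 and a C5-C3 bond order of 1.23.

This is an early transition state. Along the path the bonds change in one stage.

Next, the height of the climb. For the energies, what follows is electronic energy at ωB97M-V/def2-TZVP on geometries from B3LYP-D3(BJ)/def2-SVP in the gas phase wherever nothing else is named, with each barrier counted from the minimum at the reactant end of the path. In the calculation, keeping the structures of the saddle point and of the minima on both sides as B3LYP-D3(BJ)/def2-SVP gave them, the barrier in electronic energy above the minimum at the reactant end of the path in the gas phase is 7.0 kcal/mol at B3LYP-D3(BJ)/def2-SVP, 7.9 kcal/mol at B3LYP-D3(BJ)/def2-TZVP, 6.5 kcal/mol at PBE0-D3(BJ)/def2-TZVP, 10.7 kcal/mol at ωB97X-D/def2-TZVP and 10.6 kcal/mol at ωB97M-V/def2-TZVP.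

What does a continuum medium do to that climb? In the calculation, going from the gas phase to the SMD (solvation model based on density) continuum model of acetonitrile at B3LYP-D3(BJ)/def2-SVP, in electronic energy, moves the barrier, counted from the reactant at its lowest located minimum, by 0.2 kcal/mol, which counts as about the same.

And where does the step end? The closed ring comes out with a -28.5 kcal/mol reaction energy in electronic energy between the minima at the two ends of the path at ωB97M-V/def2-TZVP//B3LYP-D3(BJ)/def2-SVP in the gas phase.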